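Two bonds have to be made in `CC(=O)[N-:4]/[N+:2](C)=[N:5]/C.CO[C:7](C)=[CH2:3]>>CO[C@@:7]1(C)[N:5](C)[N:2](C)[N:4](C(C)=O)[CH2:3]1`: N5-C7 and N4-C3. The step drawn here, read from left to right, is a 1,3-dipolar cycloaddition of an azimine to an alkene. The azimine `C/[N:5]=[N+:2](\C)[N-:4]C(C)=O` is an open chain of three nitrogens. N4 at one end carries an acetyl group and a formal negative charge; N2 in the middle carries a methyl group and a formal positive charge; N5 at the other end carries a methyl group and is joined to N2 by a double bond. The alkene `[CH2:3]=[C:7](C)OC` has its double bond between C7 and C3: C7 bears a methoxy group and a methyl group, and C3 is a methylene end with two hydrogens. The product `CO[C@:7]1(C)[CH2:3][N:4](C(C)=O)[N:2](C)[N:5]1C` is one neutral molecule with a saturated five-membered ring of N5, N2, N4, C3 and C7. N5-C7 joins the methylated end of the chain to the carbon bearing the methoxy group, and N4-C3 joins the acetylated end to the methylene end. No bonded pair of atoms is parted: N5-N2 drops to a single bond, and C7-C3 drops to a single bond. The formal charges on N2 and N4 are gone. C7 is a stereocentre in the product, drawn as one configuration. All energies are electronic energies in the gas phase; the geometries come from B3LYP-D3(BJ)/def2-SVP and stay the same at both levels; a reaction energy is the difference between the separate, relaxed molecules of the two sides. This step's reaction energy is -32.3 kcal/mol at B3LYP/def2-SVP and -42.2 kcal/mol at B3LYP-D3(BJ)/def2-SVP, a shift of -9.9 kcal/mol. Within the class, over 232 counted steps, the median shift is -9.4 kcal/mol and eight of ten fall between -10.9 kcal/mol and -7.8 kcal/mol; this step, one of those counted, lies inside that span. With a further step of this class in hand, its reaction energy at B3LYP/def2-SVP less 9.4 kcal/mol stands for the one at B3LYP-D3(BJ)/def2-SVP, usually to within 1.6 kcal/mol (how far that span reaches from its median); it is the shift's spread that the margin measures: how near either level comes to the true value is another matter. On this step: -32.3 kcal/mol less 9.4 kcal/mol gives -41.7 kcal/mol; the value computed at B3LYP-D3(BJ)/def2-SVP is -42.2 kcal/mol, 0.5 kcal/mol away, inside the margin.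

How often such an estimate holds was counted on some computed cases of the class; for further cases it may hold less often.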